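`COC(=O)c1ccc([C:8]#[CH:5])cc1.C1CO[BH:3]O1`

Bonds to track in this step: C8-B3, C5-H3 and B3-H3, in `COC(=O)c1ccc([C:8]#[CH:5])cc1.C1CO[BH:3]O1>>COC(=O)c1ccc([C:8](=[CH2:5])[B:3]2OCCO2)cc1`. As drawn, from left to right, this step is a hydroboration of an alkyne by a free monomeric borane, boron and hydrogen adding to one side over four centres. C8-B3 and C5-H3 are the two new bonds on the product side, and B3-H3 is the one that breaks, with H3 passing from B3 to C5. C8-C5 is drawn triple on the left and double on the right. The alkyne, `[CH:5]#[C:8]c1ccc(C(=O)OC)cc1`, is a benzene ring carrying two groups para to each other, a methyl ester and an ethynyl group. In the ethynyl group, C8 is the inner carbon, bonded to the ring, and C5 is the terminal carbon, bearing one hydrogen. The borane, `[BH:3]1OCCO1`, is a five-membered ring, a dioxaborolane. Its boron atom, B3, is bonded to two ring oxygens and to H3, and those two oxygens are linked to each other through a pair of methylene carbons. The product, `[CH2:5]=[C:8]([B:3]1OCCO1)c1ccc(C(=O)OC)cc1`, is an alkene with both substituents on one carbon. C8 bears the aryl ring, B3 and the double bond to C5. C5 is a terminal methylene carbon, bearing the former H3 and the hydrogen it already had. B3 has C8 and the two ring oxygens as its three neighbours. One set of geometries, optimised at B3LYP-D3(BJ)/def2-SVP, serves both levels; all energies are electronic energies in the gas phase; a reaction energy is the difference between the separate, relaxed molecules of the two sides. This step's reaction energy is -45.6 kcal/mol at B3LYP/def2-SVP and -51.2 kcal/mol at B3LYP-D3(BJ)/def2-SVP: a shift of -5.6 kcal/mol. In this class, with 155 steps counted, the shift has its median at -5.3 kcal/mol; -7.7 kcal/mol to -4.1 kcal/mol holds eight of ten; among those counted, this step lies inside that span. For a further step of this class, take 5.3 kcal/mol off its reaction energy at B3LYP/def2-SVP to estimate the one at B3LYP-D3(BJ)/def2-SVP, usually to within 2.4 kcal/mol, as far as that span reaches from the median; such a margin covers the move from one level to the other and says nothing of the error left at the second. On this step: -45.6 kcal/mol less 5.3 kcal/mol gives -50.9 kcal/mol, where B3LYP-D3(BJ)/def2-SVP gives -51.2 kcal/mol, 0.3 kcal/mol away, inside the margin; if the 5.3 kcal/mol is left out, the gap comes to 5.6 kcal/mol.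

How often such an estimate holds was counted on some computed cases of the class; for further cases it may hold less often.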